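At the transition state of `C1CC12[CH:7]=[CH:4][CH:9]=[CH:3]2.c1cc(C[CH:8]=[O:1])co1>>c1cc(C[C@H:8]2[C@H:7]3C4(CC4)[C@H:3]([CH:9]=[CH:4]3)[O:1]2)co1`, the reacting atoms C7, C4, C9, C3, O1 and C8 form a ring of six atoms, and the shape is exo.

As drawn, from left to right, this step is a hetero-Diels-Alder reaction of a diene with a heterodienophile.

Which atoms come from which molecule? C7, C4, C9 and C3 make up the diene of `C1=CC2(C=C1)CC2`, in a five-membered ring closed by a spiro carbon that also belongs to a cyclopropane ring. C8 and O1 are the aldehyde group of `[O:1]=[CH:8]Cc1ccoc1`, and C8 carries a methylene linked to a furan ring.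

Which bonds change? Two bonds form, C7-C8 and C3-O1. C8-O1 drops to a single bond, C7-C4 and C9-C3 drop to single bonds, and C4-C9 rises to a double bond. The product is `C1=C[C@H]2[C@H](Cc3ccoc3)O[C@@H]1C21CC1`.

Where do the structures come from? The saddle point and the minima on both sides were optimised at B3LYP-D3(BJ)/def2-SVP. The levels ωB97X-D/def2-SVP and ωB97X-D/def2-TZVP enter as single points on those geometries.

How high is the barrier at the geometry's own level? Unless the sentence names something else, read every energy as electronic energy at B3LYP-D3(BJ)/def2-SVP in the gas phase and every barrier as measured from the separated molecules. The calculation gives a 20.2 kcal/mol barrier in electronic energy above the separated molecules at B3LYP-D3(BJ)/def2-SVP in the gas phase.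

What do the single points give for this saddle point? The first one yields a 22.0 kcal/mol barrier in electronic energy above the separated molecules at ωB97X-D/def2-SVP//B3LYP-D3(BJ)/def2-SVP in the gas phase. The second one brings a 25.7 kcal/mol barrier in electronic energy above the separated molecules at ωB97X-D/def2-TZVP//B3LYP-D3(BJ)/def2-SVP in the gas phase.

Now the two ends of the step. The geometry's own level assigns them a reaction energy that comes to -5.8 kcal/mol in electronic energy between the separate, relaxed molecules of the two sides at B3LYP-D3(BJ)/def2-SVP in the gas phase. Next comes a reaction energy that comes to -11.6 kcal/mol in electronic energy between the separate, relaxed molecules of the two sides at ωB97X-D/def2-SVP//B3LYP-D3(BJ)/def2-SVP in the gas phase. The second single point yields a reaction energy that comes to -5.6 kcal/mol in electronic energy between the separate, relaxed molecules of the two sides at ωB97X-D/def2-TZVP//B3LYP-D3(BJ)/def2-SVP in the gas phase.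

How far does each single-point barrier stand from the barrier at the geometry's own level? For the first single point, from B3LYP-D3(BJ)/def2-SVP to ωB97X-D/def2-SVP//B3LYP-D3(BJ)/def2-SVP the barrier, counted from the separated molecules, rises by 1.8 kcal/mol; both barriers are in electronic energy in the gas phase. For the second single point, from B3LYP-D3(BJ)/def2-SVP to ωB97X-D/def2-TZVP//B3LYP-D3(BJ)/def2-SVP the barrier, counted from the separated molecules, rises by 5.5 kcal/mol; both barriers are in electronic energy in the gas phase.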